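`N#C[C:3]1=[C:9](C#N)[C@:6]2(c3ccc(F)cc3)[CH:10]=[CH:5][C@H:11]1[CH2:2][CH2:7]2`

C6-C7 and C11-C2 have to break in `N#C[C:3]1=[C:9](C#N)[C@:6]2(c3ccc(F)cc3)[CH:10]=[CH:5][C@H:11]1[CH2:2][CH2:7]2>>N#C[c:3]1[c:9](C#N)[c:6](-c2ccc(F)cc2)[cH:10][cH:5][cH:11]1.[CH2:2]=[CH2:7]`: which atoms take part in this step, what does each of them carry, and what barrier does the step have?

The step drawn here, read from left to right, is a retro-Diels-Alder loss of an alkene from a bicyclooctadiene to an arene.

The reactant `N#C[C:3]1=[C:9](C#N)[C@:6]2(c3ccc(F)cc3)[CH:10]=[CH:5][C@H:11]1[CH2:2][CH2:7]2` has two bridgehead carbons, C6 and C11, joined by three bridges of two carbons each. One bridge is the double bond C9-C3, and each of its two carbons carries a cyano group; C9 is attached to C6, and C3 to C11. Another bridge is the double bond C5-C10, with one hydrogen on each carbon; C10 is attached to C6, and C5 to C11. The remaining bridge is made of the two methylene carbons C2 and C7; C7 is attached to C6, and C2 to C11. C6 carries a fluorophenyl group, with the fluorine para to the bond to C6, and C11 carries a hydrogen.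

The two bonds that break, C6-C7 and C11-C2, both tie the methylene bridge to the bridgeheads. No bond between previously unbonded atoms forms in this step. C2-C7 rises to a double bond, and the two methylene carbons leave as ethene, `C=C`. In the ring of the other fragment, C6-C9, C6-C10, C3-C11 and C11-C5 gain double-bond character, while C9-C3 and C5-C10 become ring bonds of the arene.

The product `N#C[c:3]1[cH:11][cH:5][cH:10][c:6](-c2ccc(F)cc2)[c:9]1C#N` has a new six-membered arene ring. That ring carries the cyano groups on the neighbouring carbons C3 and C9, the fluorophenyl group on C6, and hydrogens on C10, C5 and C11.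

The geometries come from B3LYP-D3(BJ)/def2-SVP; the barriers, electronic energies in the gas phase, count from the reactant at its lowest located minimum. Between M06-2X/def2-TZVP and ωB97M-V/def2-TZVP this step's barrier moves by +3.4 kcal/mol: from 31.6 kcal/mol to 35.0 kcal/mol. Among the 112 steps of its class computed alike the median move is +3.2 kcal/mol; between +2.9 kcal/mol and +3.5 kcal/mol lie eight of ten: this step lies inside that span. In eight of ten or more of these steps the class's median, added to the barrier at M06-2X/def2-TZVP, gave the barrier at ωB97M-V/def2-TZVP to within 0.3 kcal/mol: on a next step of the class computed alike allow for that much. This step's own sum, 34.8 kcal/mol, misses its barrier at ωB97M-V/def2-TZVP by 0.2 kcal/mol: within the allowance; without the median added the miss is 3.4 kcal/mol; this step is one of the 112 steps counted.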